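Student: How close can one get to the barrier and the transition state of this ring closure from the drawn structures alone?

Let us begin with what the forecaster had before it and what it lacked. It saw the reactant `CCOC(N)(N)C=O` and the product `CC1OC(N)(N)C1O`, the labelled reaction `C[CH2:6]OC(N)(N)[CH:7]=[O:9]>>C[CH:6]1OC(N)(N)[CH:7]1[OH:9]`, and the bonds that change. It saw no energy, no length and no bond order. From the drawing anyone can read the following. C6 is the ether carbon that carries the methyl group and H6. C7 is the aldehyde carbon, and O9 is its oxygen. C6-C7 forms, O9-H6 forms, and C6-H6 breaks. The product holds a four-membered ring made of C6, the ether oxygen, the diamino carbon and C7, with a hydroxyl group on C7.

Now the reasoning. The forecaster pictured a hydrogen with hydride-like character leaving C6 for the carbonyl oxygen while the carbon-carbon bond closes. It reasoned that the two amino groups would weaken the aldehyde carbon as an electrophile, and that this would not help the new bond; the premise is probably mistaken, since across a saturated carbon the amino groups withdraw inductively and cannot donate by resonance. The methyl group and the ether oxygen were expected to help slightly by steadying positive character on C6. The forecaster mistook C6, which is α to the ether oxygen, for an unactivated carbon, and judged that moving a hydrogen off it while closing a small ring should cost a great deal of energy. It thought the product would lie above the reactant, and it concluded that the transition state should therefore be late. From that it inferred that the carbon-carbon distance should already be short and that the carbon-hydrogen bond should be clearly stretched.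

Then the calculation, taken one item at a time, geometry before energy. At the saddle point the reacting atoms C6, H6, O9 and C7 form a ring of four atoms. The new carbon-carbon contact comes out as C6-C7 measuring 1.89 Å at the transition state, to be set beside C6-C7 measuring 1.54 Å at the product end of the path. On this distance, the blind forecast of 2.02 Å for C6-C7 at the transition state came out 0.13 Å too long, which counts as a hit. The bond to the migrating hydrogen starts as C6-H6 measuring 1.10 Å at the reactant end of the path, and the optimised saddle point has C6-H6 measuring 1.48 Å at the transition state. The forecast of 1.36 Å for C6-H6 came out 0.12 Å too short, which counts as a hit. The hydrogen's other contact appears as O9-H6 measuring 1.34 Å.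

How far has each bond come? A word on terms: by bond order is meant the Wiberg bond order in the IAO basis, by charge the IAO charge, at B3LYP-D3(BJ)/def2-SVP. In the computed structure C6-H6 stands at 78% of its change in bond order at the transition state, while C6-C7 stands at 49% of its change in bond order. For the bond to oxygen, O9-H6 stands at 28% of its change in bond order. The carbonyl bond shows a C7-O9 bond order of 1.14. Over the whole set, the three forming and breaking bonds have made 52% of their change in bond order on average. As to where the saddle point lies, the blind forecast that the transition state would be late does not hold: the saddle point is central.

The migrating hydrogen can also be followed by its charge. The calculation has H6 with a charge of 0.11 e at the reactant end of the path and H6 with a charge of 0.38 e at the transition state. The forecast of a hydride-like hydrogen does not hold: H6 becomes more positive. For the oxygen that receives it there is O9 with a charge of -0.38 e at the reactant end of the path and O9 with a charge of -0.62 e at the transition state.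

What remains is the energy. For what follows, the level is ωB97M-V/def2-TZVP//B3LYP-D3(BJ)/def2-SVP in the gas phase and the energies are given in electronic energy, unless something else is named; a barrier is counted from the minimum at the reactant end of the path. The two ends of the path are linked by a reaction energy in electronic energy between the minima at the two ends of the path at ωB97M-V/def2-TZVP//B3LYP-D3(BJ)/def2-SVP in the gas phase that comes to 1.9 kcal/mol. The climb to the saddle point is a barrier of 81.7 kcal/mol in electronic energy above the minimum at the reactant end of the path at ωB97M-V/def2-TZVP//B3LYP-D3(BJ)/def2-SVP in the gas phase. Regarding that height, the blind forecast of 49.0 kcal/mol for the barrier in electronic energy above the minimum at the reactant end of the path at ωB97M-V/def2-TZVP//B3LYP-D3(BJ)/def2-SVP in the gas phase came out 32.7 kcal/mol too low.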